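Question: for the step `[H]/N=C(/C)[O:2][CH:7]1C[CH2:1]1>>[H]/N=C(/C)[O+:2]=[C-:7]C[CH3:1]`, how high is the barrier, how long are the two bonds to the migrating hydrogen at the saddle point, and where along the path does the transition state lie?

On seeing the structures, the forecaster thought of a ring opening driven by a hydrogen migration. The drawn structures show what has to happen. In the reactant `[H]/N=C(/C)[O:2][CH:7]1C[CH2:1]1` the carbon C7 carries the oxygen O2 and the hydrogen H7, and it is one corner of a three-membered carbon ring that also holds C1. On the way to `[H]/N=C(/C)[O+:2]=[C-:7]C[CH3:1]` the ring bond C7-C1 breaks, C7-H7 breaks, and C1-H7 forms. C1 ends as the terminal carbon of an open chain. C7 keeps two neighbours, O2 and the chain carbon, and is drawn with a negative formal charge beside a positive one on O2. The three reacting atoms C7, H7 and C1 make up a ring of three atoms at the transition state.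

The forecaster reasoned that C7 would become a carbene carbon. It reasoned that a whole carbon-carbon bond would be lost while one bond to hydrogen would merely be exchanged for another. The only compensation it expected was the opening of the small ring and lone-pair donation from O2 into the carbene centre. The forecaster concluded that the product should lie high above the reactant, and that the barrier should lie somewhat above the product. The forecaster argued that a step climbing this much should have a transition state close to the product in character. H7 was therefore expected to stand closer to C1 than to C7 at the saddle point. The new bond to C1 should then be stretched only a little beyond its final length, and the old bond to C7 should be considerably elongated. The guess for the position was late.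

Now the calculation, geometry first. The hydrogen starts with C7-H7 at 1.10 Å at the reactant end of the path, and the ring bond with C7-C1 at 1.50 Å. The calculation places the saddle point at C1-H7 at 1.36 Å and C7-H7 at 1.32 Å and C7-C1 at 1.91 Å at the transition state. For the two bonds to hydrogen, C1-H7 at the transition state, 1.36 Å, is longer than C7-H7, 1.32 Å. The hydrogen finishes with C1-H7 at 1.10 Å at the product end of the path. The calculation gives the saddle point a single imaginary frequency of 1235i cm-1. In that mode C1-H7 makes up 57% of the stretching of the three forming and breaking bonds in the imaginary mode, and C7-H7 makes up 42% of the stretching of the three forming and breaking bonds in the imaginary mode.

How far have the bonds changed at that point? A convention is needed here: by bond order is meant the Wiberg bond order in the IAO basis, by charge the IAO charge, at B3LYP-D3(BJ)/def2-SVP. The calculation gives a C1-H7 bond order of 0.40 at the transition state and an O2-C7 bond order of 1.08. For the two bonds that C7 gives up, the bond order of C7-H7 at the transition state, 0.52, and that of C7-C1, 0.54, are about the same. Averaged over the set, the three forming and breaking bonds have made 44% of their change in bond order on average at the transition state. As for the course of the path, along the path the bonds change in one stage. The charge on the carbon that gives up the hydrogen goes from 0.07 e on C7 at the reactant end of the path to -0.08 e on C7 at the transition state.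

The energies come next, and their convention is this: what follows is electronic energy at ωB97M-V/def2-TZVP on geometries from B3LYP-D3(BJ)/def2-SVP in the gas phase wherever nothing else is named, with each barrier counted from the minimum at the reactant end of the path. The calculation gives a 59.6 kcal/mol barrier in electronic energy above the minimum at the reactant end of the path at ωB97M-V/def2-TZVP//B3LYP-D3(BJ)/def2-SVP in the gas phase. For the whole step it gives a reaction energy of 34.5 kcal/mol in electronic energy between the minima at the two ends of the path at ωB97M-V/def2-TZVP//B3LYP-D3(BJ)/def2-SVP in the gas phase.

The verdicts can now be taken guess by guess. On the barrier, the blind forecast of 70.0 kcal/mol for the barrier in electronic energy above the minimum at the reactant end of the path at ωB97M-V/def2-TZVP//B3LYP-D3(BJ)/def2-SVP in the gas phase came out 10.4 kcal/mol too high. On the forming bond to hydrogen, the blind forecast of 1.28 Å for C1-H7 at the transition state came out 0.08 Å too short, which counts as a hit. On the breaking bond to hydrogen, the forecast of 1.42 Å for C7-H7 came out 0.10 Å too long, which counts as a hit. On the position along the path, the blind forecast that the transition state would be late does not hold: this is a central transition state.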